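`C[C:8]1=[CH:9][CH:3]=[C:1](c2ccco2)[CH2:6][S:7](=O)(=O)[CH2:10]1`

Start with what flanks the sulfur. S7 carries two oxygens and sits between two methylene carbons, C6 and C10, in a seven-membered ring. C6 is joined to C1, which bears a furan ring through the furan carbon next to its oxygen. C10 is joined to C8, which bears a methyl group. C1 and C8 are each the substituted end of a ring double bond: C1-C3 on one side and C9-C8 on the other. C3 and C9 carry one hydrogen each and are linked to each other by a single bond. The step as drawn is `C[C:8]1=[CH:9][CH:3]=[C:1](c2ccco2)[CH2:6][S:7](=O)(=O)[CH2:10]1>>C[C:8](/[CH:9]=[CH:3]\[C:1](c1ccco1)=[CH2:6])=[CH2:10].O=[S:7]=O`.

As drawn, from left to right, this step is a cheletropic loss of sulfur dioxide from a 2,7-dihydrothiepine 1,1-dioxide to a hexa-1,3,5-triene whose middle double bond is cis along the chain.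

Two bonds break in the same step, C6-S7 and C10-S7, and both of them are bonds to the one sulfur atom. S7 ends up bearing only its two oxygens, as sulfur dioxide, and the seven-membered ring is open. The carbon chain that remains runs from C6 through C1, C3, C9 and C8 to C10. Along this chain, C6-C1 rises to a double bond, C3-C9 rises to a double bond and C8-C10 rises to a double bond. C1-C3 drops to a single bond, and C9-C8 drops to a single bond. C6 and C10 now each bear two hydrogens and form the two methylene ends of the triene.

Both barriers count from the reactant at its lowest located minimum, at B3LYP-D3(BJ)/def2-SVP, with geometries and harmonic frequencies of that level, as an ideal gas at 298.15 K and 1 atm; in this class one molecule passes through the saddle point. The Gibbs free energy of activation is the electronic barrier plus the changes in zero-point energy and thermal enthalpy, plus the entropy term, which is minus the temperature times the change in entropy. The electronic barrier of this step, 20.5 kcal/mol, becomes 17.5 kcal/mol in free energy: the correction amounts to -3.0 kcal/mol. One molecule keeps its translation and nearly all its rotation: the entropy term alone comes to -1.0 kcal/mol. 109 steps of the class are counted: their median correction is -4.0 kcal/mol, and four of five run from -4.7 kcal/mol to -3.1 kcal/mol; this step's correction lies over that range. For a further step of the class: its electronic barrier less 4.0 kcal/mol, margin 0.9 kcal/mol: enough in at least four of five counted steps. Here: 16.5 kcal/mol with the median correction, 17.5 kcal/mol by the calculation: 1.0 kcal/mol apart, outside the margin. On the same geometries the more reliable ωB97M-V/def2-TZVP gives this step an electronic barrier of 37.7 kcal/mol.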